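`CN(C)C(=O)[CH:1]=[N+:9]=[N-:5].FC(F)[C:4]#[CH:6]`

Two bonds have to be made, C1-C6 and N5-C4, and no bond is drawn as broken outright. Here is the reaction on our board: `CN(C)C(=O)[CH:1]=[N+:9]=[N-:5].FC(F)[C:4]#[CH:6]>>CN(C)C(=O)[C@H:1]1[N:9]=[N:5][C:4](C(F)F)=[CH:6]1`. Let us walk round it slowly.

On the left we have a chain of three atoms, C1, N9 and N5. C1 carries a hydrogen and the dimethylamide group, N9 bears the formal positive charge and N5 the formal negative charge. The partner is an alkyne: C4 carries the difluoromethyl group and C6 carries a hydrogen.

Now the right-hand side. C1 is joined to C6, N5 is joined to C4, and a ring of five atoms closes: C1, N9, N5, C4, C6. The formal charges are gone from the drawing. C1-N9 drops to a single bond, and C6-C4 drops to a double bond. N9-N5 is drawn double on both sides. C1 keeps its hydrogen and the dimethylamide group, and C4 keeps the difluoromethyl group.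

The step drawn here, read from left to right, is a 1,3-dipolar cycloaddition of a diazo compound to an alkyne.

Two matters stay open for us: the place of the transition state on the path and the height of the climb. Before we set out, we agree on our terms: the level is B3LYP-D3(BJ)/def2-SVP in the gas phase and the energies are given in electronic energy, unless something else is named; a barrier is counted from the complex of the two partners. For the bonds, by bond order is meant the Wiberg bond order in the IAO basis, by charge the IAO charge.

Along the path we watch the distances C1-C6 and N5-C4: 26% into the stretch of the path in which the bonds change, the electronic energy at B3LYP-D3(BJ)/def2-SVP in the gas phase stands at 18.5 kcal/mol above the complex of the two partners; C1-C6 is 2.25 Å long (bond order 0.25), N5-C4 is 2.41 Å long (0.18).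

Where does the transition state lie? The transition state lies at 31% of the stretch of the path in which the bonds change.

How far have the two forming bonds come at that point? The two forming bonds have made 26% of their change in bond order at the transition state, on average: by that measure (under 40% early, over 60% late) it is early; where it lies on the way, in per cent of the stretch, is another measure.

How high does the transition state stand? The calculation gives a 19.0 kcal/mol barrier in electronic energy above the complex of the two partners at B3LYP-D3(BJ)/def2-SVP in the gas phase. The same saddle point carries a 20.7 kcal/mol barrier in electronic energy above the complex of the two partners at ωB97M-V/def2-TZVP//B3LYP-D3(BJ)/def2-SVP in the gas phase.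

The path runs in one stage.

Then we look once more at C1-C6 and N5-C4: 97% into the stretch of the path in which the bonds change, the electronic energy at B3LYP-D3(BJ)/def2-SVP in the gas phase stands at 32.8 kcal/mol below the complex of the two partners; C1-C6 is 1.52 Å long (bond order 1.00), N5-C4 is 1.56 Å long (0.99).

At 97% of that stretch the path is not yet at its end: the energy there lies 12.2 kcal/mol above the minimum at the product end of the path. The calculation puts the whole step at a -45.0 kcal/mol reaction energy in electronic energy between the minima at the two ends of the path at B3LYP-D3(BJ)/def2-SVP in the gas phase.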